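The groups on and next to the reacting atoms can be read straight from the drawn reaction: `C/[CH:1]=[CH:4]\CC#N.Clc1ccc([C:2](=[O:8])[O:10][OH:6])cc1>>C[C@H:1]1[C@@H:4](CC#N)[O:6]1.Clc1ccc([C:2]([OH:8])=[O:10])cc1`. As drawn, from left to right, this step is an epoxidation of an alkene by a peracid (the Prilezhaev reaction). On the alkene side, C1 and C4 are the two carbons of the double bond, and each carries one hydrogen. C1 also carries a methyl group. C4 also carries a methylene group, and the cyano group sits on that methylene, one carbon away from the reacting atom. As drawn, the methyl group and the methylene group stand on the same side of the double bond. The second reactant is the peracid: an aromatic ring with chlorine on it and, opposite the chlorine, a substituent built around the carbon C2. C2 has a double bond to O8 and a single bond to O10, O10 is bonded to O6, and O6 carries H6. On the product side stand an epoxide and a chlorobenzoic acid. The epoxide holds a three-membered ring of two carbons and one oxygen, with the methyl group on one ring carbon and the methylene group with its cyano group on the other. O6 is the oxygen that passes to the alkene: the new bonds C1-O6 and C4-O6 form, and O6-O10 breaks. C1-C4 drops to a single bond. H6 passes from O6 to O8: O6-H6 breaks and the new bond H6-O8 forms. In the acid, C2-O8 drops to a single bond and O10-C2 rises to a double bond. Each reaction energy is taken between the separate, relaxed molecules of the two sides; the geometries come from B3LYP-D3(BJ)/def2-SVP and stay the same at both levels; the energies are electronic, in the gas phase. From M06-2X/def2-TZVP to ωB97M-V/def2-TZVP this step's reaction energy goes from -56.1 kcal/mol to -53.0 kcal/mol; that is a shift of +3.1 kcal/mol. In this class, with 503 steps counted, the shift has its median at +3.1 kcal/mol; +2.5 kcal/mol to +3.8 kcal/mol holds eight of ten; among those counted, this step lies inside that span. With a further step of this class in hand, its reaction energy at M06-2X/def2-TZVP plus 3.1 kcal/mol stands for the one at ωB97M-V/def2-TZVP; 0.7 kcal/mol is the margin, that span's farthest reach from its median; such a margin covers the move from one level to the other and says nothing of the error left at the second. Worked on this step, -56.1 kcal/mol plus 3.1 kcal/mol makes -53.0 kcal/mol: the value at ωB97M-V/def2-TZVP, to the tenth.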